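`O=c1o[cH:9][cH:5][cH:4][cH:6]1.N#Cc1ccc([CH:7]=[CH2:2])cc1`

For the bonds to be made, C6-C2 and C9-C7, and the ones that change order, start from the drawn reaction: `O=c1o[cH:9][cH:5][cH:4][cH:6]1.N#Cc1ccc([CH:7]=[CH2:2])cc1>>N#Cc1ccc([C@@H:7]2[C@@H:9]3OC(=O)[C@@H:6]([CH:4]=[CH:5]3)[CH2:2]2)cc1`. As drawn, from left to right, this step is a Diels-Alder reaction of a 2-pyrone with an alkene. The pyrone `O=c1[cH:6][cH:4][cH:5][cH:9]o1` is a six-membered ring of five carbons and one oxygen. The ring oxygen is bonded to the carbonyl carbon on one side and to C9 on the other. Going on round the ring from C9 come C5, C4 and C6, and C6 is bonded to the carbonyl carbon. Each of these four carbons bears one hydrogen. Drawn with localised bonds, C5-C9 and C6-C4 are the double bonds of this stretch, and C4-C5 is the single bond between them. The alkene `[CH2:2]=[CH:7]c1ccc(C#N)cc1` is a styrene: a benzene ring with a cyano group and, opposite it, a vinyl group. C7 is the vinyl carbon attached to the benzene ring and bears one hydrogen; C2 is the methylene end. C6-C2 forms between the ring carbon next to the carbonyl and the methylene end. C9-C7 forms between the ring carbon next to the oxygen and the carbon that bears the benzene ring. C2-C7 drops to a single bond. C5-C9 and C6-C4 each drop to a single bond, and C4-C5 rises to a double bond. The carbon-oxygen bonds of the pyrone stay as drawn, and so do the cyano group and the benzene ring. The product `N#Cc1ccc([C@H:7]2[CH2:2][C@@H:6]3[CH:4]=[CH:5][C@H:9]2OC3=O)cc1` holds a new six-membered carbon ring, bridged by the ester link of ring oxygen and carbonyl carbon. C9 now bears the ring oxygen, C5, C7 and one hydrogen; C6 bears the carbonyl carbon, C4, C2 and one hydrogen; C7 bears the benzene ring, C9, C2 and one hydrogen; C2 is a methylene group bonded to C6 and C7. Barriers from the separated molecules, in electronic energy, in the gas phase, on geometries optimised at B3LYP-D3(BJ)/def2-SVP. From M06-2X/def2-TZVP to ωB97M-V/def2-TZVP this step's barrier goes from 18.7 kcal/mol to 19.2 kcal/mol: by +0.5 kcal/mol. Of its class 31 steps are computed alike: for them that move has a median of 0.0 kcal/mol, and eight of ten lie between -0.4 kcal/mol and +0.5 kcal/mol: this step lies at the upper edge of that span. The class's median move, 0.0 kcal/mol, is small: what counts on a next step of this class computed alike is the allowance: the barrier at M06-2X/def2-TZVP with the median added came within 0.5 kcal/mol of the barrier at ωB97M-V/def2-TZVP in eight of ten or more of these steps. For this step the sum is 18.7 kcal/mol and the barrier at ωB97M-V/def2-TZVP 19.2 kcal/mol: 0.5 kcal/mol apart, within the allowance.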